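Start with what sits on and next to the reacting atoms in `C[C:8](=[O:7])[CH:2]=[C:5]=[O:9].C[C:6](c1cccc(Cl)c1)=[O:3]>>C[C:8]1=[CH:2][C:5](=[O:9])[O:3][C@:6](C)(c2cccc(Cl)c2)[O:7]1`. The step drawn here, read from left to right, is a [4+2] cycloaddition of an alpha-oxoketene with a carbonyl compound to a 1,3-dioxin-4-one.

What do you have on the left? The oxoketene, `C[C:8](=[O:7])[CH:2]=[C:5]=[O:9]`, is a chain of four carbons with two oxygens. C8 carries a methyl group and the carbonyl oxygen O7. C8 is bonded to C2, a carbon that bears one hydrogen. C2 is doubly bonded to C5, and C5 is doubly bonded to O9, with no further substituent on C5. The ketone, `C[C:6](=[O:3])c1cccc(Cl)c1`, has O3 as its carbonyl oxygen. Its carbonyl carbon C6 bears a methyl group and a phenyl ring, and that ring has a chlorine at the meta position.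

Which atoms meet? O7 of the oxoketene meets C6 of the ketone, and O3 of the ketone meets C5 of the oxoketene. Two bonds form: O7-C6 and C5-O3. What happens to the bonds already there? O7-C8 drops to a single bond, and C6-O3 drops to a single bond. C2-C5 drops to a single bond, and C8-C2 rises to a double bond.

What is new on the right? A ring of six atoms: C8, C2, C5, O3, C6 and O7. C6 now bears two ring oxygens, O3 and O7, beside its methyl group and the chlorinated phenyl ring, and it is drawn with one configuration. C5 now holds O3 beside its carbonyl oxygen O9.

On geometries from B3LYP-D3(BJ)/def2-SVP throughout: electronic energies in the gas phase, with barriers from the complex of the two partners. From the separated molecules this step's barrier at B3LYP-D3(BJ)/def2-SVP reads -2.1 kcal/mol: the minus sign means that the saddle point lies below them; they first bind to a complex 11.0 kcal/mol below them, and from that complex the barriers here are counted. The depth of the complex is no sharp number here: in a double-zeta basis close partners borrow each other's basis functions, and that lowers both the complex and the transition state by a few kcal/mol against the separated molecules. This step's barrier is 8.9 kcal/mol at B3LYP-D3(BJ)/def2-SVP and 11.5 kcal/mol at ωB97M-V/def2-TZVP: it moves by +2.6 kcal/mol. The 248 steps of its class computed alike show +3.2 kcal/mol in the median for that change, eight of ten between +2.1 kcal/mol and +3.8 kcal/mol: this step lies inside that span. The barrier at B3LYP-D3(BJ)/def2-SVP with the class's median added came within 1.1 kcal/mol of the barrier at ωB97M-V/def2-TZVP in eight of ten or more of these steps: allow for as much on a next step of the class. For this step the sum is 12.1 kcal/mol and the barrier at ωB97M-V/def2-TZVP 11.5 kcal/mol: 0.6 kcal/mol apart, within the allowance; with nothing added the two barriers lie 2.6 kcal/mol apart; this step is itself among the 248 steps counted.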